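Two groups stand next to the reacting atoms of `O=C(C(F)(F)F)[C:9]#[N+:4][S-:3].C1COC([C:6]#[N:2])O1>>O=C(C(F)(F)F)[c:9]1[n:4][s:3][c:6](C2OCCO2)[n:2]1`: a trifluoroacetyl group on C9, and on C6 a five-membered ring of two oxygen atoms and three carbon atoms, attached through the ring carbon that lies between the two oxygen atoms. The step drawn here, read from left to right, is a 1,3-dipolar cycloaddition of a nitrile sulfide to a nitrile.

In the nitrile sulfide `O=C([C:9]#[N+:4][S-:3])C(F)(F)F`, a chain of three atoms carries the reacting ends: C9 is joined by a triple bond to N4, and N4 by a single bond to S3. N4 bears a formal positive charge and S3 a formal negative charge. C9 has one other neighbour, the carbonyl carbon, which is also bonded to the carbonyl oxygen and to the carbon of the trifluoromethyl group. The nitrile `[N:2]#[C:6]C1OCCO1` has C6 joined by a triple bond to N2, a terminal atom with no substituent. The other neighbour of C6 is the ring carbon, which bears one hydrogen and both ring oxygens; the two remaining ring atoms are methylene carbons linked to each other.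

Two bonds form between the partners. C9-N2 forms, joining the carbon end of the nitrile sulfide to the nitrogen of the nitrile, and S3-C6 forms, joining the sulfur end to the nitrile carbon. C9-N4 and N2-C6, triple as drawn in the reactants, stand within the new ring of the product. The product `O=C([c:9]1[n:4][s:3][c:6](C2OCCO2)[n:2]1)C(F)(F)F` holds a new five-membered ring of one sulfur, two nitrogen and two carbon atoms, and it carries no formal charges; on this ring, C9 bears the trifluoroacetyl group and C6 the ring with the two oxygen atoms.

The geometries come from B3LYP-D3(BJ)/def2-SVP; the barriers, electronic energies in the gas phase, count from the separated molecules. This step's barrier is 9.3 kcal/mol at B3LYP/def2-SVP and 2.3 kcal/mol at B3LYP-D3(BJ)/def2-SVP: it moves by -7.0 kcal/mol. The class's own record, 32 steps computed alike: a median move of -6.5 kcal/mol, eight of ten from -6.9 kcal/mol to -5.7 kcal/mol: this step lies under the lower end of that span. For a next step of this class computed alike: add the class's median to the barrier at B3LYP/def2-SVP and allow for 0.8 kcal/mol: in eight of ten or more of these steps the sum lay that near the barrier at B3LYP-D3(BJ)/def2-SVP. For this step too the sum came within the allowance: 2.8 kcal/mol, 0.5 kcal/mol from its barrier at B3LYP-D3(BJ)/def2-SVP; the allowance is the longer of the span's two sides, so a step beyond the span's nearer end can still lie within the allowance; taken as it is, the barrier at B3LYP/def2-SVP misses that at B3LYP-D3(BJ)/def2-SVP by 7.0 kcal/mol; this step is one of the 32 steps counted.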